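Start with the groups on the reacting atoms in `[CH:8]#[N+:3][S-:1].c1coc([CH:2]=[O:6])n1>>c1coc([C@H:2]2[CH:8]=[N:3][S:1][O:6]2)n1`. On the left, C8 is the end carbon of a three-atom chain. It carries one hydrogen and a triple bond to N3, which holds the positive charge, and S1, bonded to N3, holds the negative charge. On the right, C2 is the aldehyde carbon, with one hydrogen, a double bond to O6 and a ring as its third neighbour. That ring has five members, among them one oxygen and one nitrogen, and both flank the carbon that carries the aldehyde group. Two bonds must form: C8-C2 and S1-O6. C2-O6 drops to a single bond, and C8-N3 goes from triple as drawn to double as drawn. The product holds a new five-membered ring.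

As drawn, from left to right, this step is a 1,3-dipolar cycloaddition of a nitrile sulfide to a carbonyl group. This way round is computed here as a rival to the other one; whether partners of these two kinds take it in an experiment is not said here.

How high is the climb to the saddle point for these two partners? And how far does that one number move with the kind of energy and with the method?

A convention comes first: barriers are counted from the separated molecules; unless something else is named they are given in electronic energy, in the gas phase, at ωB97M-V/def2-TZVP//B3LYP-D3(BJ)/def2-SVP. On that footing the calculation puts the step at a 14.6 kcal/mol barrier in electronic energy above the separated molecules at ωB97M-V/def2-TZVP//B3LYP-D3(BJ)/def2-SVP in the gas phase.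

Zero-point energy is the vibrational energy that a molecule keeps even at absolute zero. With that term counted, the step shows a 16.1 kcal/mol barrier in electronic energy with zero-point energy above the separated molecules at ωB97M-V/def2-TZVP//B3LYP-D3(BJ)/def2-SVP in the gas phase. Going from electronic energy to electronic energy with zero-point energy at B3LYP-D3(BJ)/def2-SVP in the gas phase raises the barrier, counted from the separated molecules, by 1.5 kcal/mol.

As enthalpy, the saddle point stands at a 15.1 kcal/mol barrier in enthalpy above the separated molecules at ωB97M-V/def2-TZVP//B3LYP-D3(BJ)/def2-SVP in the gas phase. Going from electronic energy to enthalpy at B3LYP-D3(BJ)/def2-SVP in the gas phase moves the barrier, counted from the separated molecules, by 0.5 kcal/mol, which counts as about the same.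

Free energy is the next kind, and here the step shows a 26.8 kcal/mol barrier in free energy (harmonic, 1 atm) above the separated molecules at ωB97M-V/def2-TZVP//B3LYP-D3(BJ)/def2-SVP in the gas phase. Going from electronic energy to free energy (harmonic, 1 atm) at B3LYP-D3(BJ)/def2-SVP in the gas phase raises the barrier, counted from the separated molecules, by 12.2 kcal/mol. The standard state changes next, and the step comes to a 24.9 kcal/mol barrier in free energy (harmonic, 1 M) above the separated molecules at ωB97M-V/def2-TZVP//B3LYP-D3(BJ)/def2-SVP in the gas phase. Going from electronic energy to free energy (harmonic, 1 M) at B3LYP-D3(BJ)/def2-SVP in the gas phase raises the barrier, counted from the separated molecules, by 10.3 kcal/mol.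

Another treatment of the low modes brings a 27.5 kcal/mol barrier in free energy (low modes after Grimme, 1 atm) above the separated molecules at ωB97M-V/def2-TZVP//B3LYP-D3(BJ)/def2-SVP in the gas phase. Going from electronic energy to free energy (low modes after Grimme, 1 atm) at B3LYP-D3(BJ)/def2-SVP in the gas phase raises the barrier, counted from the separated molecules, by 12.9 kcal/mol. That treatment at the other standard state brings a 25.6 kcal/mol barrier in free energy (low modes after Grimme, 1 M) above the separated molecules at ωB97M-V/def2-TZVP//B3LYP-D3(BJ)/def2-SVP in the gas phase. Going from electronic energy to free energy (low modes after Grimme, 1 M) at B3LYP-D3(BJ)/def2-SVP in the gas phase raises the barrier, counted from the separated molecules, by 11.0 kcal/mol.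

Now hold the structures still and swap the method. On the geometries optimised at B3LYP-D3(BJ)/def2-SVP, the saddle point's and those of the minima on both sides, the barrier in electronic energy above the separated molecules in the gas phase comes to 11.4 kcal/mol at B3LYP-D3(BJ)/def2-SVP, 16.1 kcal/mol at M06-2X/6-311+G(d,p), 16.4 kcal/mol at M06-2X/def2-TZVP, 10.4 kcal/mol at PBE0-D3(BJ)/def2-TZVP and 14.6 kcal/mol at ωB97M-V/def2-TZVP.

Each method can also be held against the one that made the geometries. Take the second method in that list: in electronic energy in the gas phase, the change from B3LYP-D3(BJ)/def2-SVP to M06-2X/6-311+G(d,p)//B3LYP-D3(BJ)/def2-SVP raises the barrier, counted from the separated molecules, by 4.7 kcal/mol. Take the third: in electronic energy in the gas phase, the change from B3LYP-D3(BJ)/def2-SVP to M06-2X/def2-TZVP//B3LYP-D3(BJ)/def2-SVP raises the barrier, counted from the separated molecules, by 5.0 kcal/mol. And the fourth: in electronic energy in the gas phase, the change from B3LYP-D3(BJ)/def2-SVP to PBE0-D3(BJ)/def2-TZVP//B3LYP-D3(BJ)/def2-SVP moves the barrier, counted from the separated molecules, by 1.0 kcal/mol, which counts as about the same.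

Where does the step lead, once the new ring is closed?

The path has a reaction energy in electronic energy between the minima at the two ends of the path at B3LYP-D3(BJ)/def2-SVP in the gas phase that comes to -9.6 kcal/mol.

The path also has a reaction energy in electronic energy between the minima at the two ends of the path at ωB97M-V/def2-TZVP//B3LYP-D3(BJ)/def2-SVP in the gas phase that comes to -22.7 kcal/mol.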